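Notes to self on a hetero cycloaddition, forecast against calculation.

On seeing the structures, the forecaster thought of a pericyclic ring closure in which an aldehyde carbonyl adds across a diene. The forecaster reasoned that the barrier would depend on how well the two pi systems match in energy and on the entropy given up when two molecules become one. It reasoned that the cyclopropyl group on the aldehyde would do nothing to activate the carbonyl, and that the single methyl group would make the diene only a weak donor. With no catalyst at hand, the forecaster expected a high electronic barrier, and it expected the entropic penalty to come on top in the free energy. On the geometry, the forecaster argued that the methyl group could stabilise positive character at its own diene terminus, and that the oxygen would be the more electronegative end of the carbonyl. The forecaster therefore expected the new carbon-carbon contact to be the shorter one and the new carbon-oxygen contact to be the longer one at the saddle point. Because both partial bonds should still be long while the pi systems should already be reorganised, the forecaster judged that the transition state would be central.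

Now the bookkeeping from the drawn structures. The whole step is `C/[CH:3]=[CH:4]/[CH:6]=[CH2:1].C1CC1[CH:2]=[O:7]>>C[C@H:3]1[CH:4]=[CH:6][CH2:1][C@H:2](C2CC2)[O:7]1`. For the names, partner A is `[CH2:1]=[CH:6]/[CH:4]=[CH:3]/C`, which bears C1, C3, C4 and C6, and partner B is `[O:7]=[CH:2]C1CC1`, which bears C2 and O7. Two bonds form: C1-C2 is a new bond between the unsubstituted diene end and the carbonyl carbon, and C3-O7 is a new bond between the methyl-bearing end and the oxygen. C1-C6 drops to a single bond, C4-C3 drops to a single bond, and C6-C4 rises to a double bond. C2-O7 drops to a single bond as well. The product `C[C@H]1C=CC[C@H](C2CC2)O1` is a six-membered ring holding one oxygen. The reacting atoms form a ring of six atoms at the transition state, in the exo arrangement, and the path has a single stage.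

Geometry comes next. The optimised saddle point has C1-C2 measuring 2.04 Å at the transition state. On that distance, the forecast of 2.08 Å for C1-C2 came out 0.04 Å too long, which counts as a hit. The other new contact shows up as C3-O7 measuring 2.03 Å. The forecast of 2.32 Å for C3-O7 came out 0.29 Å too long.

How far along are the bonds? A convention is needed here: by bond order is meant the Wiberg bond order in the IAO basis, by charge the IAO charge, at B3LYP-D3(BJ)/def2-SVP. In those terms, C1-C2 has covered 48% of the way to its product bond order at the transition state, and C3-O7 has covered 36% of the way to its product bond order. For the pair as a whole, the two forming bonds have made 42% of their change in bond order on average. As for where the saddle point lies on the path, the blind forecast that the transition state would be central holds: this is a central transition state.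

Last question: how high is the climb? The convention for energies: unless something else is named, an energy here is a free energy (harmonic, 1 M) at ωB97M-V/def2-TZVP on geometries from B3LYP-D3(BJ)/def2-SVP in the gas phase, and a barrier is counted from the separated molecules. The fragment analysis of the saddle point assigns an electronic distortion energy of partner A of 27.0 kcal/mol at B3LYP-D3(BJ)/def2-SVP in the gas phase. The aldehyde side carries an electronic distortion energy of partner B of 16.8 kcal/mol at B3LYP-D3(BJ)/def2-SVP in the gas phase. Set against these is an electronic interaction energy of -21.3 kcal/mol between the two distorted partners at the transition state at B3LYP-D3(BJ)/def2-SVP in the gas phase. The calculation finds a barrier in free energy (harmonic, 1 M) above the separated molecules at ωB97M-V/def2-TZVP//B3LYP-D3(BJ)/def2-SVP in the gas phase that comes to 39.6 kcal/mol. The blind forecast of 38.0 kcal/mol for the barrier in free energy (harmonic, 1 M) above the separated molecules at ωB97M-V/def2-TZVP//B3LYP-D3(BJ)/def2-SVP in the gas phase came out 1.6 kcal/mol too low, which counts as a hit.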